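I start from the drawing: `CCC[NH:2]C.[O:8]=[N:4][NH2:3]>>CCC[N:2](C)[N:4]([OH:8])[NH2:3]`. On the left, N2 carries a propyl group, a methyl group and H2. That is all it carries. N4 stands in the other molecule. It has a double bond to O8 and a single bond to the amino nitrogen N3. N3 carries two hydrogens. O8 has nothing else on it. No atom carries a formal charge on either side.

On the right, N2 is bonded to N4 and the former H2 sits on O8. N3 stays on N4, so N4 now has three single bonds. I can list the changes. N4-N2 forms. O8-H2 forms. N2-H2 breaks. N4-O8 drops to a single bond. That makes two bonds formed and one broken. N4-N3 is drawn single on both sides, so I give it no word of change.

What would a forecaster say from these structures alone? The forecaster reasoned that N2 would attack with its lone pair. It reasoned that N4 would be electrophilic because O8 would pull density out of the double bond. H2 should then cross to O8 through a four-membered ring. The forecaster expected that handover to be costly. It thought the loss of the nitrogen-oxygen pi bond would add to the cost. It argued that the polar character of the attack would take some of the cost away. The forecaster inferred a value for the barrier from these costs.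

Next comes the sequence. The forecaster reasoned that N4-N2 would change before N2-H2. It thought that negative charge on O8 would make O8 basic enough to pull H2 off N2. It judged that the saddle would sit midway between the two ends. It expected one continuous event with no plateau behind the saddle.

I need the ground rules before I read a single number. The level is B3LYP-D3(BJ)/def2-SVP in the gas phase and the energies are given in electronic energy, unless something else is named; a barrier is counted from the complex of the two partners. By bond order is meant the Wiberg bond order in the IAO basis, by charge the IAO charge.

Now I walk the path. I want three bonds and the energy near the start of the stretch. 2% into the stretch of the path in which the bonds change, the electronic energy at B3LYP-D3(BJ)/def2-SVP in the gas phase stands at 26.5 kcal/mol above the complex of the two partners; N4-N2 is 2.16 Å long (bond order 0.16), O8-H2 is 1.90 Å long (0.03), N2-H2 is 1.01 Å long (0.86).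

I note those values and go to the top of the path. Where does it lie? The transition state lies at 35% of the stretch of the path in which the bonds change. How high is it? The calculation gives a 57.1 kcal/mol barrier in electronic energy above the complex of the two partners at B3LYP-D3(BJ)/def2-SVP in the gas phase. Beside that number I set a 60.5 kcal/mol barrier in electronic energy above the complex of the two partners at ωB97M-V/def2-TZVP//B3LYP-D3(BJ)/def2-SVP in the gas phase.

The blind forecast of 32.0 kcal/mol for the barrier in electronic energy above the complex of the two partners at B3LYP-D3(BJ)/def2-SVP in the gas phase came out 25.1 kcal/mol too low.

I write that down and stay at the top. What do the three bonds look like there? 35% into the stretch of the path in which the bonds change, the electronic energy at B3LYP-D3(BJ)/def2-SVP in the gas phase stands at 57.1 kcal/mol above the complex of the two partners; N4-N2 is 2.01 Å long (bond order 0.51), O8-H2 is 1.15 Å long (0.49), N2-H2 is 1.38 Å long (0.39).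

Do they change together or one after the other? N4-N2, O8-H2 and N2-H2 are about equally far along at the transition state. The blind forecast that N4-N2 would change before N2-H2 along the path stays open: the calculation does not settle it. As for the place of the saddle, the forecast that the transition state would be central holds: judged by how far the bond changes have come, the transition state is central.

One question remains about the path as a whole. How many stages does it have? The forecast that the path would run in one stage holds: the path has a single stage.

Last I go to the far end of the stretch and read the same three bonds once more. 100% into the stretch of the path in which the bonds change, the electronic energy at B3LYP-D3(BJ)/def2-SVP in the gas phase stands at 37.3 kcal/mol above the complex of the two partners; N4-N2 is 1.51 Å long (bond order 0.93), O8-H2 is 0.97 Å long (0.82), N2-H2 is 2.02 Å long (0.05). The point at 100% of that stretch is not the path's end: its energy stands 6.4 kcal/mol above the minimum at the product end of the path. Then comes a reaction energy in electronic energy between the minima at the two ends of the path at B3LYP-D3(BJ)/def2-SVP in the gas phase that comes to 30.9 kcal/mol.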